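Which bonds change in the step below, and where does that step stand in its class?

In `Clc1ccc([N:3]=[N+:1]=[N-:7])cc1.C/[CH:5]=[CH:4]/C=O>>C[C@@H:5]1[N:3](c2ccc(Cl)cc2)[N:1]=[N:7][C@H:4]1C=O`, N3 carries a benzene ring with a chlorine para to it, C5 carries a methyl group, and C4 carries a formyl group. The step drawn here, read from left to right, is a 1,3-dipolar cycloaddition of an azide to an alkene.

The azide `[N-:7]=[N+:1]=[N:3]c1ccc(Cl)cc1` is a chain of three nitrogens on that benzene ring: N3 is bonded to a ring carbon, N1 stands in the middle with a formal positive charge, and N7 is the end atom with a formal negative charge. The alkene `C/[CH:5]=[CH:4]/C=O` is an unsaturated aldehyde of four carbons, with C5 and C4 as its double-bonded pair, one hydrogen on each, and the methyl and formyl groups trans across that bond.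

The product `C[C@H:5]1[C@H:4](C=O)[N:7]=[N:1][N:3]1c1ccc(Cl)cc1` is the one molecule on the right, and it contains a five-membered ring of N3, N1, N7, C4 and C5. Two bonds are new on this side: N3-C5 joins the aryl-bearing nitrogen to the methyl-bearing carbon, and N7-C4 joins the end nitrogen to the formyl-bearing carbon. No pair of atoms loses its link altogether: N3-N1 drops to a single bond, and C5-C4 drops to a single bond. The double bond of the new ring lies between N1 and N7, and the product is drawn with no formal charges. N3 now has three single bonds, to the benzene ring, N1 and C5. C4 and C5 are each drawn as stereocentres.

Both levels are run on one set of geometries, from B3LYP-D3(BJ)/def2-SVP; each reaction energy is taken between the separate, relaxed molecules of the two sides; all energies are electronic energies in the gas phase. This step's reaction energy is -15.6 kcal/mol at B3LYP/def2-SVP and -23.4 kcal/mol at B3LYP-D3(BJ)/def2-SVP: the reaction energy shifts by -7.8 kcal/mol. In this class, with 636 steps counted, the same change of level shifts the reaction energy by -7.5 kcal/mol in the median, by -9.2 kcal/mol to -6.0 kcal/mol in eight of ten; this step, one of those counted, lies inside that span. With a further step of this class in hand, its reaction energy at B3LYP/def2-SVP less 7.5 kcal/mol stands for the one at B3LYP-D3(BJ)/def2-SVP; the margin is 1.7 kcal/mol, that span's farthest reach from its median; it is the shift's spread that the margin measures: how near either level comes to the true value is another matter. For this step the rule yields -15.6 kcal/mol less 7.5 kcal/mol, that is -23.1 kcal/mol; at B3LYP-D3(BJ)/def2-SVP the calculation gives -23.4 kcal/mol; the difference, 0.3 kcal/mol, is inside the margin.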